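The forecaster had before it only the drawn structures, the list of bonds that change, and the question; it had no length, no bond order and no energy. The two reactants are the enol `C/[CH:4]=[CH:1]\O` and the ketoamide `C[C:5](=O)[C:9](N)=O`, and the single product is `C[C:5](=O)[C@H:4](C)[C@H:1](O)[C:9](N)=O`. In the enol, C1 bears the hydroxy group and C4 bears a methyl group. In the ketoamide, C5 is the ketone carbon with its methyl group, and C9 is the amide carbon with its amino group. Between the reactant and the product pictures, C9-C1 forms, C5-C4 forms and C9-C5 breaks, while C1-C4 drops to a single bond. The reacting atoms C1, C4, C5 and C9 form a ring of four atoms at the transition state.

From these structures the forecaster reasoned that an exchange of this kind in a small ring of atoms should be intrinsically costly. It reasoned that the hydroxy group on C1 would make C4 the electron-rich carbon of the enol, so that C4 should reach toward the ketone carbon C5 as the most electrophilic site. The forecaster therefore expected a short forming distance between C5 and C4 at the saddle point. The bond from C9 to C5 was expected to be stretched but not broken there. The forecaster argued that the amino group would stabilise positive character on C9 and that the hydroxy group would do the same on C1, and it expected both effects to bring the barrier down from what unsubstituted partners would face. The forecaster concluded that the small ring and the breaking of a strong carbon-carbon bond should nevertheless keep the barrier high. As to position, the forecaster expected a central transition state.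

Bond orders (Wiberg, IAO basis) and IAO charges are ours, at B3LYP-D3(BJ)/def2-SVP on the geometries of the RGD1 data set. The saddle point and the energies are that set's own: electronic energies at B3LYP-D3/TZVP in the gas phase, each side as the set optimised it, each molecule on its own. The set assigned the saddle point to this reaction with a trained classifier, and it reports no path followed from it at a DFT level.

The geometry of the saddle point comes before the energies, and the forming bond at the ketone carbon is the natural place to begin. The optimised structure has C5-C4 at 1.60 Å at the transition state. For this distance, the forecast of 2.05 Å for C5-C4 was 0.45 Å too long. The bond order belongs beside the length: the analysis assigns a bond order of 0.82 for C5-C4. Next comes the bond between the two carbonyl carbons of the ketoamide, for which the saddle point shows C9-C5 at 1.88 Å and a bond order of 0.51 for C9-C5. The forecast of 1.95 Å for C9-C5 was 0.07 Å too long, which counts as a hit. Setting these two bonds side by side, at the transition state, C9-C5 is less advanced than C5-C4. The other forming bond, at the amide carbon, appears with C9-C1 at 2.32 Å at the transition state and a bond order of 0.19 for C9-C1. For the two forming bonds, at the transition state, C5-C4 is further along than C9-C1. The former double bond of the enol carries a bond order of 1.07 for C1-C4 at the transition state.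

The shares of change put the three bonds on one scale. On the forming pair: C5-C4 has made 85% of its change in bond order, and C9-C1 has made 20% of its change in bond order. For the breaking bond, C9-C5 has made 43% of its change in bond order. As a mean, the three forming and breaking bonds have made 49% of their change in bond order on average. Where the saddle point stands between the two sides is the question this mean addresses: the blind forecast that the transition state would be central holds: the transition state is central.

The energies remain. The data set's values give a reaction energy that comes to -27.2 kcal/mol. For the way back from the ketone-bearing hydroxyamide there is a reverse barrier above the product that comes to 74.8 kcal/mol. In the forward direction the calculation finds a barrier above the separate reactants that comes to 47.6 kcal/mol. On this height, the blind forecast of 46.0 kcal/mol for the barrier was 1.6 kcal/mol too low, which counts as a hit.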